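Start with what sits on the reacting atoms. In diazomethane, `[CH2:8]=[N+:7]=[N-:2]`, the chain runs C8, N7, N2. C8 bears two hydrogens, N7 stands in the middle with a formal positive charge, and N2 at the outer end has a formal negative charge and bears nothing else. The alkene, `[CH2:4]=[C:9](C)CC`, has two quite different ends. C4 is a bare methylene end with two hydrogens. C9 bears a methyl group and an ethyl group and no hydrogen.

Each end of the chain must find an end of the alkene, and that can happen in two ways. On the path named substituted carbon at nitrogen, `[CH2:8]=[N+:7]=[N-:2].CC[C:9](C)=[CH2:4]>>CC[C@:9]1(C)[N:2]=[N:7][CH2:8][CH2:4]1`, C8-C4 forms and N2-C9 forms. That puts C9 straight on a ring nitrogen in `CC[C@@]1(C)CCN=N1`. On the path named substituted carbon at carbon, `[CH2:8]=[N+:7]=[N-:2].CC[C:9](C)=[CH2:4]>>CC[C@@:9]1(C)[CH2:8][N:7]=[N:2][CH2:4]1`, C8-C9 forms and N2-C4 forms. That puts C9 between two ring methylene carbons in `CC[C:9]1(C)[CH2:8][N:7]=[N:2][CH2:4]1`. Each product has a ring of five atoms. On both paths C8-N7 drops to a single bond, and the alkene's double bond drops to a single bond.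

The forecaster reasoned that the filled orbital of diazomethane would meet the empty orbital of the alkene. It reasoned that diazomethane would carry the largest share of that filled orbital on C8, and, probably mistakenly, that the two alkyl groups on C9 would shift the empty orbital toward C4; in the usual picture they shift it slightly toward C9. On the forecaster's premise, best overlap should then pair C8 with C4 and N2 with C9. The forecaster argued that C9 would meet less resistance at a bare nitrogen than at a carbon with two hydrogens. The forecaster expected that the substituted carbon at nitrogen path would have the lower barrier. The forecaster judged that the gap between the two barriers would be clear and committed to one figure.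

Unless something else is named, an energy here is an electronic energy at ωB97M-V/def2-TZVP on geometries from B3LYP-D3(BJ)/def2-SVP in the gas phase, and a barrier is counted from the separated molecules. On the two barriers, the blind forecast that the substituted carbon at nitrogen path would have the lower barrier holds: the barrier in electronic energy above the separated molecules at ωB97M-V/def2-TZVP//B3LYP-D3(BJ)/def2-SVP in the gas phase on the substituted carbon at carbon path, 20.0 kcal/mol, is higher than that on the substituted carbon at nitrogen path, 18.2 kcal/mol. For the size of the gap, the blind forecast of 3.0 kcal/mol for the gap by which the substituted carbon at nitrogen path would lie below the other, both barriers taken in electronic energy above the separated molecules at ωB97M-V/def2-TZVP//B3LYP-D3(BJ)/def2-SVP in the gas phase, came out 1.2 kcal/mol too large, which counts as a hit.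

The substituted carbon at nitrogen path is favoured over the substituted carbon at carbon path, of the paths computed. In numbers, the barrier in electronic energy above the separated molecules at ωB97M-V/def2-TZVP//B3LYP-D3(BJ)/def2-SVP in the gas phase of the substituted carbon at nitrogen path lies 1.8 kcal/mol below that of the substituted carbon at carbon path.

What do the two transition states look like from the inside? At each transition state the reacting atoms form a ring of five atoms. By bond order is meant the Wiberg bond order in the IAO basis, by charge the IAO charge, at B3LYP-D3(BJ)/def2-SVP. The transition state is early in both paths.

Take the new bonds one path at a time. C8-C4 has covered 35% of the way to its product bond order at the transition state of the substituted carbon at nitrogen path, and N2-C9 has covered 28% of the way to its product bond order. The rival pair comes next. C8-C9 has covered 36% of the way to its product bond order at the transition state of the substituted carbon at carbon path, and N2-C4 has covered 31% of the way to its product bond order. At the transition state of the substituted carbon at carbon path, C8-C9 and N2-C4 are about equally far along.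

Now the charges on the atoms of the diazo chain. The charge on C8 at the transition state of the substituted carbon at carbon path, -0.29 e, and that at the transition state of the substituted carbon at nitrogen path, -0.29 e, are about the same. The charge on N2 at the transition state of the substituted carbon at nitrogen path, -0.12 e, is more negative than that at the transition state of the substituted carbon at carbon path, -0.09 e. On the alkene carbons, the substituted carbon at nitrogen path has a charge of -0.31 e on C4 at the transition state of the substituted carbon at nitrogen path and a charge of 0.01 e on C9. The substituted carbon at carbon path has a charge of -0.33 e on C4 at the transition state of the substituted carbon at carbon path and a charge of 0.02 e on C9.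

The two ring products come next. The reaction energy in electronic energy between the separate, relaxed molecules of the two sides at ωB97M-V/def2-TZVP//B3LYP-D3(BJ)/def2-SVP in the gas phase on the substituted carbon at nitrogen path, -40.4 kcal/mol, is lower than that on the substituted carbon at carbon path, -36.7 kcal/mol. For a second pair of barriers on the same structures, the barrier in electronic energy above the separated molecules at B3LYP-D3(BJ)/def2-SVP in the gas phase on the substituted carbon at nitrogen path, 14.2 kcal/mol, is lower than that on the substituted carbon at carbon path, 16.3 kcal/mol.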